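`C[c:6]1[cH:4][c:1](=O)[c:9]1=O`

Question: what does replacing the methyl group on C6 by an amino group do to the ring opening of the four-membered dione, and what differs at the two transition states?

One bond has to go, C9-C1, which breaks between the two carbonyl carbons. As drawn, C9-C6 and C1-C4 become double bonds of the two ketene units, and C6-C4 is left as the single bond that links them. The methyl member is `C[c:6]1[cH:4][c:1](=O)[c:9]1=O>>C[C:6]([CH:4]=[C:1]=O)=[C:9]=O`, and the amino member is `N[c:6]1[cH:4][c:1](=O)[c:9]1=O>>N[C:6]([CH:4]=[C:1]=O)=[C:9]=O`. The reacting atoms form a ring of four atoms at the transition state in each case.

The varied group stands on C6. This atom is bonded to C9, one end of the bond that breaks, and it takes part in two of the bonds whose order changes. Which barrier does each member have? How far has C9-C1 come at each saddle point? Where does each step end?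

For the energies, the level is ωB97M-V/def2-TZVP//B3LYP-D3(BJ)/def2-SVP in the gas phase and the energies are given in electronic energy, unless something else is named; a barrier is counted from the minimum at the reactant end of the path. According to the calculation, from the methyl member to the amino member the barrier in electronic energy above the minimum at the reactant end of the path at ωB97M-V/def2-TZVP//B3LYP-D3(BJ)/def2-SVP in the gas phase goes up by 4.3 kcal/mol, from 35.3 kcal/mol to 39.6 kcal/mol. At the level of the geometry itself the methyl member has a barrier of 31.5 kcal/mol in electronic energy above the minimum at the reactant end of the path at B3LYP-D3(BJ)/def2-SVP in the gas phase for the methyl member. The amino member has a barrier of 36.3 kcal/mol in electronic energy above the minimum at the reactant end of the path at B3LYP-D3(BJ)/def2-SVP in the gas phase for the amino member.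

Now the transition states. The bond to ask about is C9-C1, whose end C9 is the neighbour of the substituted carbon. For what comes next, the bond orders are of Wiberg's kind, in the IAO basis, at B3LYP-D3(BJ)/def2-SVP. On the position along the path, the transition state is late in both members. For the breaking bond, the share of its change in bond order that C9-C1 has made at the transition state of the methyl member, 63%, is smaller than that at the transition state of the amino member, 75%.

The end of each step is the open bis-ketene, `CC(=C=O)C=C=O` for the methyl member and `NC(=C=O)C=C=O` for the amino member. For the two ends of the path, the computed result is that the reaction energy in electronic energy between the minima at the two ends of the path at ωB97M-V/def2-TZVP//B3LYP-D3(BJ)/def2-SVP in the gas phase for the methyl member, 7.6 kcal/mol, is lower than that for the amino member, 22.8 kcal/mol.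

Does the progress of the breaking bond at the transition state go along with the barrier here?

In this pair the lower barrier in electronic energy above the minimum at the reactant end of the path at ωB97M-V/def2-TZVP//B3LYP-D3(BJ)/def2-SVP in the gas phase goes with the smaller share of its change in bond order that C9-C1 has made at the transition state.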